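At the reactant end of the path there are two molecules, and as drawn no bond joins them. One is `C=CC#[N+][O-]`, labelled `C=C[C:2]#[N+:3][O-:8]`: a short chain in which a vinyl group is attached to C2, C2 is triply bonded to N3, and N3 carries the oxygen O8. N3 bears a formal positive charge and O8 a formal negative charge. The other is `N#Cc1ncco1`, labelled `c1coc([C:5]#[N:9])n1`: a five-membered ring holding one oxygen and one nitrogen, with a cyano group on the ring carbon between those two heteroatoms. In that cyano group C5 is the carbon joined to the ring and N9 is the terminal nitrogen. The whole step as drawn is `C=C[C:2]#[N+:3][O-:8].c1coc([C:5]#[N:9])n1>>C=C[c:2]1[n:3][o:8][c:5](-c2ncco2)[n:9]1`. As drawn, from left to right, this step is a 1,3-dipolar cycloaddition of a nitrile oxide to a nitrile.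

Reading the two sides against each other, two bonds form: C2-N9 joins the carbon bearing the vinyl group to the cyano nitrogen, and O8-C5 joins the oxygen on N3 to the cyano carbon. The drawn product `C=C[c:2]1[n:3][o:8][c:5](-c2ncco2)[n:9]1` holds a new five-membered ring of C2, N3, O8, C5 and N9, and the two formal charges are gone from the drawing. The vinyl group stays on C2, and the ring that carried the cyano group stays on C5. C2-N3 and N9-C5, each drawn triple on the left, are ring bonds on the right. N3-O8 stands in both drawings, with N3 and O8 as neighbours in the new ring. Height and position along the path are what the drawings leave open, and these come from the calculation.

For this path, energies are given in electronic energy at B3LYP-D3(BJ)/def2-SVP in the gas phase, unless something else is named, and a barrier is counted from the complex of the two partners. Throughout, bond orders are Wiberg bond orders in the IAO basis. How far apart are C2 and N9, and O8 and C5, at a point on the climb? At 27% of the stretch of the path in which the bonds change the electronic energy at B3LYP-D3(BJ)/def2-SVP in the gas phase is 16.6 kcal/mol above the complex of the two partners, with C2-N9 at 2.12 Å (bond order 0.23), O8-C5 at 2.27 Å (0.17). Where does the transition state lie? The transition state lies at 33% of the stretch of the path in which the bonds change. How high does it stand? The calculation gives a barrier of 17.0 kcal/mol in electronic energy above the complex of the two partners at B3LYP-D3(BJ)/def2-SVP in the gas phase. Beside it stands a barrier of 18.3 kcal/mol in electronic energy above the complex of the two partners at ωB97M-V/def2-TZVP//B3LYP-D3(BJ)/def2-SVP in the gas phase. How far have the bond changes come at that saddle point? Judged by how far the bond changes have come at the transition state, 22% on average (under 40% early, over 60% late), the transition state is early; the per cent of the stretch says where it lies on the way, which is another measure. The path runs in one stage.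

Attention now moves to the atoms of the new ring. What are the lengths of C2-N9 and O8-C5 on the other side of the transition state? At 76% of the stretch of the path in which the bonds change the electronic energy at B3LYP-D3(BJ)/def2-SVP in the gas phase is 14.1 kcal/mol below the complex of the two partners, with C2-N9 at 1.51 Å (bond order 1.02), O8-C5 at 1.79 Å (0.70). The point at 76% of that stretch is not the path's end: its energy stands 34.7 kcal/mol above the minimum at the product end of the path. The calculation assigns the step a reaction energy in electronic energy between the minima at the two ends of the path at B3LYP-D3(BJ)/def2-SVP in the gas phase that comes to -48.8 kcal/mol.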